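`C[C:7](O)=[O:2].N[C:3](N)=[CH2:9]`

In the ring of four reacting atoms C7, O2, C9 and C3 at the saddle point of `C[C:7](O)=[O:2].N[C:3](N)=[CH2:9]>>C[C@@:7]1(O)[O:2][CH2:9][C:3]1(N)N`, which bonds change, and what barrier and what margin belong to a step of this kind? A carbon-carbon bond forms, a carbon-oxygen bond forms, a carbon-carbon double bond becomes a single bond and a carbon-oxygen double bond becomes a single bond: this pattern the step shares with the other members of its class, steps that start from two molecules, all from a public data set, all recomputed at one level. The sorting looks at the changing bonds and at which of them share an atom, at nothing beyond in the molecules; the members hold up to 10 non-hydrogen atoms. One molecule, `C[C:7](=[O:2])O`, is acetic acid. Its carboxyl carbon C7 bears a methyl group and a hydroxyl group, and its carbonyl oxygen O2 is joined to C7 by a double bond. The other molecule, `[CH2:9]=[C:3](N)N`, is an alkene: C3 bears two amino groups, and its double bond runs to C9, a methylene end. C7-C3 forms, joining the carboxyl carbon to the carbon with the amino groups. O2-C9 forms, joining the carbonyl oxygen to the methylene end. C3-C9 drops to a single bond, and C7-O2 drops to a single bond. The product `C[C@@:7]1(O)[O:2][CH2:9][C:3]1(N)N` is an oxetane, with a four-membered ring closed by the two new bonds. In it C7 carries the methyl group, the hydroxyl group, the ring oxygen O2 and the ring carbon C3, and it is a stereocentre as drawn; C3 carries both amino groups; C9 is a ring methylene between O2 and C3. B3LYP-D3(BJ)/def2-SVP for energies, geometries and harmonic frequencies alike, ideal gases at 298.15 K and 1 atm each; in this class two molecules meet at the saddle point, and barriers count from the separated molecules. The Gibbs free energy of activation is the electronic barrier plus the changes in zero-point energy and thermal enthalpy, plus the entropy term, which is minus the temperature times the change in entropy. This step's barrier: 74.1 kcal/mol in electronic energy, 86.8 kcal/mol in free energy; the correction is +12.7 kcal/mol. Taken alone the entropy term amounts to +13.2 kcal/mol; joining two freely moving molecules into one unit at the saddle point trades translation and rotation for vibration. 181 steps counted for the class: a median correction of +13.7 kcal/mol, four in five between +12.1 kcal/mol and +15.3 kcal/mol; this step's correction lies inside that range. For a further step of the class: its electronic barrier plus 13.7 kcal/mol, margin 1.6 kcal/mol: enough in at least four of five counted steps. Checked on this step itself: 87.8 kcal/mol from the rule, 86.8 kcal/mol from the calculation, a distance of 1.0 kcal/mol, inside the margin.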